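`CCC[CH2:3][OH:6].CCC[N:2]=[CH2:8]>>CCC[CH:3]=[O:6].CCC[NH:2][CH3:8]`

`CCC[CH2:3][OH:6].C1CC1[N:2]=[CH2:8]>>CCC[CH:3]=[O:6].C1CC1[NH:2][CH3:8]`

The two reactions shown share their class: either one, taken from left to right as drawn, is an uncatalysed transfer of two hydrogens from an alcohol to an imine.

One thing separates the two reactions: the group on N2, which is propyl in the propyl member and cyclopropyl in the cyclopropyl member. The propyl group is an open chain of three carbons, the cyclopropyl group a ring of three carbons. On the left-hand side of the propyl member stand the alcohol `CCC[CH2:3][OH:6]` and the imine `CCC[N:2]=[CH2:8]`; the left-hand side of the cyclopropyl member has the same alcohol with the imine `C1CC1[N:2]=[CH2:8]`. On the right-hand side, each member has the aldehyde `CCC[CH:3]=[O:6]`, and beside it a secondary amine: `CCC[NH:2][CH3:8]` in the propyl member, `C1CC1[NH:2][CH3:8]` in the cyclopropyl member. For both members the right-hand side has two bonds that the left-hand side lacks, H3-C8 and H6-N2, and two are gone, H3-C3 and O6-H6. C3-O6 rises to a double bond, and C8-N2 drops to a single bond. The changed group stands directly on N2, an atom whose bonds change, on each side of the reaction. On the left-hand side N2 is the imine nitrogen, with the group on it and C8 doubly bonded to it; on the right-hand side N2 is the amine nitrogen, carrying the group, the former H6 and C8. C3 and O6 belong to the other molecule on each side.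

Neither the kind of energy nor the medium changes: each number is an electronic reaction energy in the gas phase; two reaction energies within 1.0 kcal/mol of each other are too close to call; otherwise the more negative one is named as the lower; a reaction energy is, for both members, the difference between the separate, relaxed molecules of the two sides, left-hand side subtracted from right-hand side; the structures of reactants and products were optimised once, at B3LYP-D3(BJ)/def2-SVP, and both levels use them. For the reaction energy at B3LYP/def2-SVP the calculation returns -10.4 kcal/mol for the propyl member and -9.1 kcal/mol for the cyclopropyl member, so that the propyl member lies 1.3 kcal/mol lower. The reaction energies at B3LYP-D3(BJ)/def2-SVP are -10.2 kcal/mol (the propyl member) and -9.2 kcal/mol (the cyclopropyl member); with a difference of 1.0 kcal/mol no lower member is named. Subtracting the propyl member's reaction energy from the cyclopropyl member's gives the energy of a formal exchange: the cyclopropyl member's reaction forwards, the propyl member's backwards. Between B3LYP/def2-SVP and B3LYP-D3(BJ)/def2-SVP the shifts in reaction energy are +0.2 kcal/mol for the propyl member, -0.1 kcal/mol for the cyclopropyl member; the difference between the two changes by 0.3 kcal/mol, from +1.3 kcal/mol to +1.0 kcal/mol. Within the class (166 counted pairs from 154 reactions), a pair's difference changes by a median of 0.2 kcal/mol, against 0.5 kcal/mol for a reaction energy alone, both as sizes; in eight pairs out of ten the change is 0.6 kcal/mol or less; for the 115 pairs that can be ranked at B3LYP/def2-SVP, the ranking at B3LYP-D3(BJ)/def2-SVP is the same in 107, reversed in none and too close to call in 8; that count includes this pair. For one more pair from the class, carry the difference at B3LYP/def2-SVP over unchanged; eight times out of ten the difference at B3LYP-D3(BJ)/def2-SVP lies within 0.6 kcal/mol of that; the lower member stays the lower in 107 of 115 pairs that can be ranked; for a single reaction energy the median shift is 0.5 kcal/mol, two times the difference's 0.2 kcal/mol or more; agreement between the two settings is counted; the accuracy of either level is a separate matter. In this pair the difference changes by 0.3 kcal/mol, within the rule's 0.6 kcal/mol; at B3LYP/def2-SVP the lower reaction energy belongs to the propyl member; at B3LYP-D3(BJ)/def2-SVP the call is too close.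

How often such an estimate holds was counted on some computed cases of the class; for further cases it may hold less often.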